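`CCc1ccc2[nH]cc([C:5](CCC(C)C)=[O:8])c(=O)c2c1.[MnH:3]<-1<-2(<-[P:7](CC[NH:4]2CC[P:2]1(C(C)C)C(C)C)(C(C)C)C(C)C)(<-[C-]#[O+])<-[C-]#[O+]`

Around Mn3 sit the hydride H3, the phosphorus atoms P2 and P7, and the nitrogen N4, which carries H4: `CCc1ccc2[nH]cc([C:5](CCC(C)C)=[O:8])c(=O)c2c1.[MnH:3]<-1<-2(<-[P:7](CC[NH:4]2CC[P:2]1(C(C)C)C(C)C)(C(C)C)C(C)C)(<-[C-]#[O+])<-[C-]#[O+]>>CCc1ccc2[nH]cc([C@@H:5](CCC(C)C)[O-:8])c(=O)c2c1.[Mn+:3]<-1<-2(<-[C-]#[O+])(<-[P:7](CC[NH:4]1CC[P:2]2(C(C)C)C(C)C)(C(C)C)C(C)C)<-[C-]#[O+]`. The ligands of Mn3 at the start include two carbon monoxide ligands and an amine pincer with two diisopropylphosphino arms. Ethane bridges join N4 to P2 and to P7. Arrows in the drawing mark ligands that give both electrons of the bond. The origin of coordinates and energies is OrbMol v2, which is a neural network potential. The partner is a quinolone with an ethyl group on its benzene ring and a ring nitrogen bearing hydrogen. Its ketone C5-O8 sits on the ring carbon next to the ring carbonyl, and an isopentyl chain ends the ketone on its other side. What happens here is the shift of a hydride from a pincer complex of manganese to a carbonyl group, as far as the ion pair. As drawn, C5-H3 forms, and Mn3-H3 breaks. On the product side the drawing puts a positive charge on Mn3 and a negative charge on O8, and it gives C5 a defined configuration. At the start the two drawn molecules make up a single complex. The atoms to watch are H3, C5, O8 and the N4-H4 unit, through the first minimum, the transition state and the second minimum. No bond lengths are given for the start and the end, as too few were checked.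

The drawing leaves several matters open. How far has H3 travelled from Mn3 towards C5 at the saddle? Has H4 begun to engage O8 by then, and has it left N4? Where does the ketone C5-O8 stand at that point? Do N4, P2 and P7 stay on the metal? Does H3 part from Mn3 entirely in the second minimum, and do the ions separate? What does the step cost, and where does it end?

C5-H3 is 1.65 Å at the saddle point, and at the transition state Mn3-H3 measures 1.75 Å. At the saddle point O8···H4 reads 2.10 Å, and at the transition state N4-H4 comes to 1.02 Å. O8-C5 is 1.25 Å in the transition state. The pincer donors complete the picture. Mn3-N4 is 2.13 Å at the saddle point, and Mn3-P7 is 2.29 Å in the transition state. Mn3-P2 reads 2.27 Å in the transition state. The second minimum answers the remaining questions on geometry. At the end H4 is still on N4 and holds O8, and the two ions lie together as a pair. At the end H3 still bridges to Mn3, although the drawing gives no bond.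

The energies come last. OrbMol v2 was fitted to ωB97M-V/def2-TZVPD, and a small network taught at this level on like steps corrected the electronic energies. All three points were computed as singlets. Electronic energies include no zero-point energy, and a hydrogen moves in this step. The zero is the starting minimum, in gas-phase electronic energy. The step takes a climb of 15.5 kcal/mol to the saddle point. Only one starting conformer and arrangement of the partners was followed. The end lies 9.3 kcal/mol above the start. The ion pair then has a barrier of 6.2 kcal/mol for the way back.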